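The isopropoxy member: `CC(C)O[CH2:5][CH2:9][O:3][CH:2]=[O:1]>>CC(C)O[CH:5]=[CH2:9].[O:3]=[CH:2][OH:1]`. The 4-(methoxycarbonyl)phenyl member: `COC(=O)c1ccc([CH2:5][CH2:9][O:3][CH:2]=[O:1])cc1>>COC(=O)c1ccc([CH:5]=[CH2:9])cc1.[O:3]=[CH:2][OH:1]`. The pair shown is made of two reactions of a single class: from left to right as drawn, an ester pyrolysis (syn elimination of an acid from a carboxylic or carbonic ester) each time.

Both reactions share one reacting core: on the left-hand side stands a formate ester whose oxygen O3 is bonded to the methylene carbon C9, with C9 bonded to C5 and C5 carrying the hydrogen H5; the carbonyl carbon C2 holds O3 and the doubly bonded O1. One molecule stands on the left-hand side of each reaction and two on the right-hand side: formic acid, the same in both, and an alkene that differs between them. The right-hand side has the new bond H5-O1. It has lost H5-C5 and C9-O3, and these two breaks separate the alkene from the acid. As drawn, C5-C9 rises to a double bond, O3-C2 rises to a double bond, and C2-O1 drops to a single bond.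

The one change is the group on C5, itself an atom whose bonds change. In the isopropoxy member, that group is attached to C5 through its ether oxygen, with the central isopropyl carbon one bond beyond it. In the 4-(methoxycarbonyl)phenyl member, it is attached through a carbon of a six-membered benzene ring, and the methoxycarbonyl group stands on the opposite ring carbon, away from every reacting atom. On the right-hand side, each group stands on C5 of the alkene.

Either member's reaction energy is a difference between the separate, relaxed molecules of the two sides: right-hand side less left-hand side; the reaction energies compared come from the single level B3LYP-D3(BJ)/def2-SVP, for the gas phase; the same structures, optimised at B3LYP-D3(BJ)/def2-SVP, are used for both kinds of energy, and the harmonic frequencies come from that level; a difference of 1.0 kcal/mol or less is too close to call; above that, the lower reaction energy is the more negative or less positive one; zero-point correction means adding, for each molecule, the energy that its harmonic vibrations keep at absolute zero. In electronic energy, 15.6 kcal/mol is computed as the reaction energy of the isopropoxy member, 17.5 kcal/mol as that of the 4-(methoxycarbonyl)phenyl member: a difference of 1.9 kcal/mol, and the isopropoxy member lies lower. For the reaction energy in the zero-point-corrected energy the calculation returns 12.3 kcal/mol for the isopropoxy member and 14.2 kcal/mol for the 4-(methoxycarbonyl)phenyl member; the two differ by 1.9 kcal/mol, with the isopropoxy member the lower. The difference, the 4-(methoxycarbonyl)phenyl member's reaction energy less the isopropoxy member's, is what a formal exchange would cost or give: the 4-(methoxycarbonyl)phenyl member's reaction forwards together with the isopropoxy member's backwards. The step from electronic energy to the zero-point-corrected energy changes the reaction energy of the isopropoxy member by -3.3 kcal/mol and that of the 4-(methoxycarbonyl)phenyl member by -3.3 kcal/mol: the difference stays at +1.9 kcal/mol, the same to the tenth. The count for this class covers 156 pairs built from 168 reactions: signs aside, the median is 3.0 kcal/mol for a reaction energy's shift and 0.2 kcal/mol for a difference's change, and 0.4 kcal/mol bounds the change in eight pairs out of ten; of 87 pairs with a lower member in electronic energy, that member is still the lower in the zero-point-corrected energy in 84, the other one in none, and the call is too close in 3; this pair was itself counted. On a further pair from this class, no correction is applied: the difference in electronic energy is taken over in the zero-point-corrected energy, and eight times out of ten that misses by 0.4 kcal/mol or less; in 84 of the 87 ranked pairs the lower member stays the same; the 0.2 kcal/mol of a difference compares with 3.0 kcal/mol for a reaction energy on its own: at least double; the accuracy of the harmonic treatment is not what these counts test. The rule holds exactly here: the difference is the same to the tenth at both settings; the ranking is the same both times: the isopropoxy member lies lower in electronic energy and in the zero-point-corrected energy.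

How often such an estimate holds was counted on some computed cases of the class; for further cases it may hold less often.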